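`N#CC[C@H:9]1[CH2:5][c:4]2[cH:10][cH:3][cH:11][cH:8][c:1]21`

How high is the barrier when the fused ring of this nitrile opens, and what happens to the bonds on the way?

Let us start with the groups on the reacting atoms, since all of this can be read from the drawing. C9 carries one hydrogen and a cyanomethyl group, which is a methylene carbon joined to the cyano group. Its neighbour C5 is a plain methylene carbon with two hydrogens. C9 and C5 are bonded to each other, and each is also bonded to a carbon of a six-membered carbon ring: C9 to C1, C5 to C4. C1 and C4 are neighbours in that ring, so C9, C5, C4 and C1 make up a four-membered ring fused to the six-membered one. The other ring atoms, C10, C3, C11 and C8, each bear one hydrogen and run in that sequence from C4 round to C1.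

The step as drawn is `N#CC[C@H:9]1[CH2:5][c:4]2[cH:10][cH:3][cH:11][cH:8][c:1]21>>N#CC/[CH:9]=[c:1]1/[c:4](=[CH2:5])[cH:10][cH:3][cH:11][cH:8]1`.

Now read the two sides against each other. Nothing enters or leaves, so reactant and product are isomers. On the right, C9 and C5 stand apart: C9-C5 breaks, and it is the one bond that breaks outright. The four-membered ring is gone and the six-membered ring remains. C9 keeps its hydrogen and its cyanomethyl group, and C9-C1 rises to a double bond. C5 keeps its two hydrogens and becomes a methylene end, as C4-C5 rises to a double bond.

Inside the six-membered ring, the drawing changes as well. C4-C1 drops to a single bond, and C4-C10 drops to a single bond too. C10-C3 rises to a double bond, and C11-C8 rises to a double bond. The product thus draws four carbon-carbon double bonds, two inside the ring and two leaving it from neighbouring carbons. The cyano group stays as it was. All these changes belong to one step, with one saddle point between the closed reactant and the open product. The energy question is how high that saddle point stands.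

Energies are electronic, at B3LYP-D3(BJ)/def2-SVP; the barrier is counted from the minimum at the reactant end of the path; each number in a solvent rests on single points at the gas-phase geometries and is set against the gas phase; 0.5 kcal/mol or less counts as about the same.

For this ring opening the calculation gives a barrier of 41.9 kcal/mol in the gas phase.

In the conductor-like model acetonitrile lowers the barrier by 0.3 kcal/mol and toluene lowers it by 0.2 kcal/mol: both count as about the same as in the gas phase.

In SMD acetonitrile raises the barrier by 0.3 kcal/mol and toluene raises it by 0.6 kcal/mol: the first counts as about the same as in the gas phase.

The two continuum models part most for toluene: SMD gives a barrier 0.8 kcal/mol higher than the conductor-like model.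

The charges are IAO charges.

The labelled atoms are the ring carbons C1, C4, C10, C3, C11 and C8, the methylene carbon C5 and the substituted carbon C9, and at them C9-C5 breaks, C9-C1, C4-C5, C10-C3 and C11-C8 rise to double bonds, and C4-C1 and C4-C10 drop to single bonds.

Signs aside, the labelled atoms bear about as much charge at the transition state as at the reactant end of the path: within 0.10 e.

Of every 100 of the 8,461 steps computed alike whose labelled atoms bear about as much charge, signs aside, at the transition state, within 0.10 e, acetonitrile in the conductor-like model lowers the barrier in 54, leaves it about the same in 33 and raises it in 13: this step is one of the 33 with about the same barrier; in SMD acetonitrile leaves this step's barrier about the same.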